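`[CH:5]#[N+:1][S-:7].CS[CH:2]=[CH2:4]>>CS[C@H:2]1[CH:5]=[N:1][S:7][CH2:4]1`

`Brc1ccc([C:5]#[N+:1][S-:7])cc1.CS[CH:2]=[CH2:4]>>CS[C@@H:2]1[C:5](c2ccc(Br)cc2)=[N:1][S:7][CH2:4]1`

The two reactions drawn here belong to one class: read from left to right, each is a 1,3-dipolar cycloaddition of a nitrile sulfide to an alkene.

One group separates the two drawings: C5 of the nitrile sulfide bears a hydrogen atom in the hydrogen member and a benzene ring with a bromine on the ring position opposite C5 in the 4-bromophenyl member. In both members the nitrile sulfide is a chain of three atoms, C5, N1 and S7, with a triple bond from C5 to N1, a positive formal charge on N1 and a negative one on S7. Its partner in both is methyl vinyl sulfide: C2 and C4 share the double bond, C2 carries the methylthio group, and C4 is the bare methylene end. Two new bonds form, C5-C2 and S7-C4. C5-N1 drops to a double bond and C2-C4 drops to a single bond. The changed group therefore stands directly on an atom that gains a bond. Each product is a neutral five-membered ring of three carbons, one nitrogen and one sulfur. In that ring the nitrogen is bonded to the sulfur and double-bonded to the carbon bearing the changed group, and the methylthio group sits on the neighbouring ring carbon.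

Electronic energy and the gas phase apply to every barrier here; two barriers that lie 1.0 kcal/mol or less apart count as too close to call; both levels use one set of geometries, optimised at B3LYP-D3(BJ)/def2-SVP; for either member a barrier is the height above the separated molecules.

The hydrogen member comes to a barrier of 13.4 kcal/mol at B3LYP/def2-SVP, the 4-bromophenyl member to one of 16.9 kcal/mol, a gap of 3.5 kcal/mol with the hydrogen member as the lower.

At B3LYP-D3(BJ)/def2-SVP one finds a barrier of 5.9 kcal/mol for the hydrogen member and of 5.7 kcal/mol for the 4-bromophenyl member; at 0.2 kcal/mol apart the two are too close to call.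

The change from B3LYP/def2-SVP to B3LYP-D3(BJ)/def2-SVP moves the hydrogen member's barrier by -7.5 kcal/mol and the 4-bromophenyl member's by -11.2 kcal/mol; taken as the 4-bromophenyl member's barrier less the hydrogen member's, the gap is +3.5 kcal/mol at B3LYP/def2-SVP and -0.2 kcal/mol at B3LYP-D3(BJ)/def2-SVP, a move of 3.7 kcal/mol.

Across 522 counted pairs of 364 reactions in this class, a barrier's move has a median size of 9.3 kcal/mol, a gap's move one of 0.6 kcal/mol, and eight of ten gaps move by no more than 1.8 kcal/mol; 317 of the pairs have a gap that is called at B3LYP/def2-SVP: at B3LYP-D3(BJ)/def2-SVP the order is kept in 227 of these, turned round in 8 and too close to call in 82; the count takes in this pair too.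

If a further pair of this class is in question, the gap at B3LYP-D3(BJ)/def2-SVP is estimated as the gap at B3LYP/def2-SVP, plus or minus 1.8 kcal/mol in eight cases of ten; the barriers themselves move at least twice as far: 9.3 kcal/mol in the median against 0.6 kcal/mol; none of these numbers says how accurate either level is.

For this pair the gap's move is 3.7 kcal/mol: beyond the 1.8 kcal/mol that covers eight cases of ten; the order of the two is called at B3LYP/def2-SVP and too close to call at B3LYP-D3(BJ)/def2-SVP.

How often such an estimate holds was counted on some computed cases of the class; for further cases it may hold less often.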